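`C1OC[CH:7]1[CH2:6][CH2:8][OH:4]`

Which bonds have to be made and broken among H4, H7, O4, C6, C7 and C8? Take the reaction as you see it drawn: `C1OC[CH:7]1[CH2:6][CH2:8][OH:4]>>C1OC[C:7]1=[CH2:6].[H][H].[O:4]=[CH2:8]`. A class here gathers steps in which the same bonds change; in this step a hydrogen-hydrogen bond forms, a carbon-carbon bond breaks, a carbon-hydrogen bond breaks, a hydrogen-oxygen bond breaks, a carbon-carbon single bond becomes a double bond and a carbon-oxygen single bond becomes a double bond; its fellow members are steps that start from one molecule, from two public data sets, recomputed here. For the class it counts which bonds change and which of them share an atom, nothing else in the molecule; no member has more than 8 non-hydrogen atoms.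

Now look at the reactant, `[OH:4][CH2:8][CH2:6][CH:7]1COC1`. What is it? It is one neutral molecule, an oxetane: a four-membered ring of three carbons and one oxygen. C7 is the ring carbon opposite that oxygen. It bears the hydrogen H7 and a chain of two methylene carbons, C6 and then C8. C8 carries the hydroxyl group, with O4 bound to H4.

Where do the two atoms of the new bond come from? You take H4 from oxygen and H7 from the ring carbon: H4-H7 forms, while O4-H4 and C7-H7 break. The chain is cut between its two carbons, as C8-C6 breaks. C6-C7 rises to a double bond, and O4-C8 rises to a double bond. At the saddle point the reacting atoms H4, O4, C8, C6, C7 and H7 form a ring of six atoms.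

And what do you have at the end? Three molecules: `[CH2:6]=[C:7]1COC1`, whose ring now bears a methylene end on C7, formaldehyde, `C=O`, and molecular hydrogen, `[H][H]`.

Electronic energies in the gas phase, barriers from the minimum at the reactant end of the path; both levels on geometries from B3LYP-D3(BJ)/def2-SVP. The barrier of this step: 85.0 kcal/mol at B3LYP-D3(BJ)/def2-SVP; 94.2 kcal/mol at ωB97M-V/def2-TZVP; the move, +9.2 kcal/mol. Its class, 42 steps computed alike, has a median of +9.6 kcal/mol for that change, with eight of ten from +7.9 kcal/mol to +10.5 kcal/mol: this step lies inside that span. For a next step computed alike expect the barrier at ωB97M-V/def2-TZVP within 1.7 kcal/mol of its barrier at B3LYP-D3(BJ)/def2-SVP plus the class's median: of the steps counted, eight of ten or more bear that out. Two distances for this step: 9.2 kcal/mol between its barriers at B3LYP-D3(BJ)/def2-SVP and at ωB97M-V/def2-TZVP as they stand, 0.4 kcal/mol once the median is added (94.6 kcal/mol): the latter is within the allowance. This step is one of the 42 steps counted.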